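`CC(=O)[C:3]([CH:8]=[CH2:9])=[N+:6]=[N-:7]`

As drawn, the one substituent on the reacting chain beyond its hydrogens is an acetyl group, and it sits on C3. In `[CH2:9]=[CH:8][C:3](=[N+:6]=[N-:7])C(C)=O` that carbon carries three groups: the acetyl group, attached through its carbonyl carbon; a vinyl group made up of C8 and C9; and a diazo group made up of N6 and N7. C8 bears one hydrogen and C9 bears two, so the vinyl group ends in an unsubstituted methylene end. N6 is attached to C3 and bears the formal positive charge. N7 is the terminal nitrogen and bears the formal negative charge. With its atoms labelled, the step reads `CC(=O)[C:3]([CH:8]=[CH2:9])=[N+:6]=[N-:7]>>CC(=O)[C:3]1=[CH:8][CH2:9][N:7]=[N:6]1`. As drawn, from left to right, this step is a 1,5-electrocyclisation of a vinyldiazo compound to a 3H-pyrazole.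

The atoms C9, C8, C3, N6 and N7 form an open chain in the reactant, and its two ends are the atoms that become joined. C9-N7 forms, linking the methylene end of the vinyl group to the terminal nitrogen. This is the one new bond in the drawing, and the drawing shows no bond breaking. C9-C8 and C3-N6 each drop to a single bond, and C8-C3 rises to a double bond, so the carbon-carbon double bond of the drawn structure now stands between C8 and C3. N6-N7 is drawn as a double bond on both sides of the arrow, and the two formal charges of the diazo group are absent from `CC(=O)C1=CCN=N1`.

The product has a five-membered ring, made up of C3, C8, C9, N7 and N6. C9 is a ring methylene between C8 and N7, with the same two hydrogens it had in the reactant, and C8 still bears its one hydrogen. No hydrogen changes its atom in this step. The acetyl group stays on C3, whose ring neighbours are C8 and N6. Its position can be read directly from the chain: it stands on the middle atom, two bonds from C9 and two bonds from N7, and so on neither of the atoms that become joined.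

Energies are electronic, at B3LYP-D3(BJ)/def2-SVP in the gas phase, counted from the minimum at the reactant end of the path; how far a bond has come means the share made of its change in Wiberg bond order between the path's two ends. The barrier comes to 28.2 kcal/mol, the reaction energy to -0.3 kcal/mol. The saddle point has C9-N7 at 2.15 Å (bond order 0.47). The 58 steps of its class, computed alike, have a median of 41% for how far the forming bond has come at the saddle point, and eight of ten lie between 38% and 43%; here it is 43%: this step lies at the upper edge of that span, within a point of its end. Halved at the median of their reaction energies, -2.4 kcal/mol, these steps show a median of 40% at the saddle points of the half with the lower reaction energies and of 42% in the other half: in this class the bonds have come less far at the saddle points of the steps with the lower reaction energies; this step is of the half with the higher reaction energies. Three classes, computed alike and ordered by their median reaction energies, each with that median and, behind it, the median of how far the bonds have come at its saddle points: 223 steps of the kind a 1,3-dipolar cycloaddition of a nitrone to an alkyne: -43.3 kcal/mol, 31%; 209 steps of the kind a four-electron ring opening of a 2H-oxete: -27.6 kcal/mol, 48%; this step's own class, 58 steps: -2.4 kcal/mol, 41%. In this step's class the bonds have come within 3 points of the class's median in eight of ten or more of the steps: so much to allow for on a next step of the class; less far the lower that next step's reaction energy. For steps of this kind the more reliable ωB97M-V/def2-TZVP puts the reaction energy about 7 kcal/mol lower than B3LYP-D3(BJ)/def2-SVP does, which would make it about -7 kcal/mol for this step. At ωB97M-V/def2-TZVP the median reaction energy for this step's class would be about -9 kcal/mol in place of -2.4 kcal/mol.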